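Here is the step on the board, so read it from left to right with me: `[CH2:2]=[O+:3][O-:8].c1coc([CH:9]=[CH2:4])c1>>c1coc([C@H:9]2[CH2:2][O:3][O:8][CH2:4]2)c1`. On seeing these structures the forecaster thought of a strongly downhill step with a very reactive dipole. The step drawn here, read from left to right, is a 1,3-dipolar cycloaddition of a carbonyl oxide to an alkene. Partner A is `[CH2:2]=[O+:3][O-:8]`, which bears C2, O3 and O8, and partner B is `[CH2:4]=[CH:9]c1ccco1`, which bears C4 and C9.

Now read the drawing yourself. What has to happen? Two bonds form, C2-C9 and O8-C4. C9-C4 drops to a single bond, and C2-O3 drops to a single bond as well. The product carries a five-membered ring with two oxygens side by side, and the furan ring hangs on one of its carbons.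

What would somebody make of this with no computer at hand? The forecaster reasoned that a step so downhill should have a low barrier. It expected an early transition state too. Which new bond should run in front? The forecaster mistook O8 for the electrophilic end of the dipole, which in a carbonyl oxide is the carbon, C2. It reasoned that the furan ring should feed electrons into the vinyl group and that C4 should receive most of them. The forecaster pictured O8 attacking C4. C9 was thought to carry the positive charge that would build up as O8 came in. The forecaster concluded that O8-C4 should be fairly advanced at the transition state and that C2-C9 should still be long.

Now leave the forecast and open the calculation. Start with the geometry of the saddle point. How long is the carbon-carbon contact? The optimised structure has a C2-C9 distance of 2.46 Å at the transition state. The forecast of 2.45 Å for C2-C9 was 0.01 Å too short, which counts as a hit. And the contact between oxygen and carbon? Here you read an O8-C4 distance of 2.32 Å. The forecast of 2.05 Å for O8-C4 was 0.27 Å too short. Where do these two bonds end up? In the closed ring you find a C2-C9 distance of 1.56 Å at the product end of the path and an O8-C4 distance of 1.42 Å.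

Next comes a second measure of the same question. Bond orders are Wiberg bond orders in the IAO basis and charges are IAO charges, at B3LYP-D3(BJ)/def2-SVP. The saddle point has C2-C9 with a bond order of 0.20 at the transition state and O8-C4 with a bond order of 0.22. What about the bonds that the partners bring with them? The same structure has C2-O3 with a bond order of 1.43 and C9-C4 with a bond order of 1.64. How far have the new bonds come, then? C2-C9 has made 20% of its change in bond order, and O8-C4 has made 22% of its change in bond order. On average the two forming bonds stand at 21% of their change in bond order. The blind forecast that the transition state would be early holds: this is an early transition state.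

Now turn to the electrons between the two molecules. Partner B has the HOMO of partner B at -5.8 eV at B3LYP-D3(BJ)/def2-SVP, and partner A has the LUMO of partner A at -2.6 eV at B3LYP-D3(BJ)/def2-SVP. For the other pairing you have the HOMO of partner A at -6.7 eV at B3LYP-D3(BJ)/def2-SVP and the LUMO of partner B at -1.0 eV at B3LYP-D3(BJ)/def2-SVP. The gap from the HOMO of partner B to the LUMO of partner A at B3LYP-D3(BJ)/def2-SVP, 3.3 eV, is smaller than the gap from the HOMO of partner A to the LUMO of partner B at B3LYP-D3(BJ)/def2-SVP, 5.7 eV. What moves across at the saddle point? Partner B has given up 0.04 e of charge at the transition state, and partner A has taken up 0.04 e of charge at the transition state.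

That leaves the energies, so you need the convention first. Energies are given in enthalpy at ωB97M-V/def2-TZVP//B3LYP-D3(BJ)/def2-SVP in the gas phase, unless something else is named, and a barrier is counted from the complex of the two partners. What does the whole step come to? Between its two ends you have a reaction energy of -58.2 kcal/mol in enthalpy between the minima at the two ends of the path at ωB97M-V/def2-TZVP//B3LYP-D3(BJ)/def2-SVP in the gas phase. And how high is the pass from the complex to the ring? Keeping the structures of the saddle point and of the minima on both sides as B3LYP-D3(BJ)/def2-SVP gave them, the barrier in enthalpy above the complex of the two partners in the gas phase is 3.0 kcal/mol at B3LYP-D3(BJ)/def2-SVP, 2.0 kcal/mol at PBE0-D3(BJ)/def2-TZVP, 3.8 kcal/mol at ωB97X-D/6-311+G(d,p), 4.2 kcal/mol at ωB97X-D/def2-TZVP and 3.3 kcal/mol at ωB97M-V/def2-TZVP. The blind forecast of 6.0 kcal/mol for the barrier in enthalpy above the complex of the two partners at ωB97M-V/def2-TZVP//B3LYP-D3(BJ)/def2-SVP in the gas phase was 2.7 kcal/mol too high.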